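The question: in the step `CS[C:8](=[S:4])[O:5][c:6]1ccccc1Oc1ccccc1>>CS[C:8]([S:4][c:6]1ccccc1Oc1ccccc1)=[O:5]`, which bonds change, how far has each come at the transition state, and how high is the barrier?

C6 is a ring carbon of an aryl group, and the ring carbon next to it carries a phenoxy group. C6 is bonded to O5, and O5 is bonded to C8. C8 holds S4 by a double bond and also carries a methylthio group, which stays in place from the left side of the drawing to the right.

As drawn, from left to right, this step is a 1,3 shift of an aryl group from oxygen to sulfur in O-aryl thiono compounds.

Comparing the two sides, C6-S4 forms and C6-O5 breaks. In the drawing, O5-C8 rises to a double bond and C8-S4 drops to a single bond. The aryl carbon C6 therefore changes its partner from oxygen to sulfur, while C8 stays bonded to both of these atoms. This leaves four things to settle. How long are C6-O5 and C6-S4 at the transition state? Has one of them come further than the other? What happens at C8 and to the charges on O5 and S4? How much energy does the step cost?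

The two ends of the path have C6-O5 measuring 1.39 Å at the reactant end of the path and C6-S4 measuring 1.78 Å at the product end of the path. Between them, the optimised saddle point has lengths of 2.30 Å for C6-S4 and 1.86 Å for C6-O5 at the transition state.

The next answers need a definition: the charges are IAO charges and the bond orders are of Wiberg's kind, in the IAO basis, at B3LYP-D3(BJ)/def2-SVP.

For the bond being broken, C6-O5 has covered 55% of the way to its product bond order at the transition state. For the bond being made, C6-S4 has covered 52% of the way to its product bond order. C6-O5 and C6-S4 are about equally far along at the transition state. Over both bonds, the two forming and breaking bonds have made 53% of their change in bond order on average at the transition state, and this is a central transition state.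

Around C8, the same structure has a bond order of 1.41 for O5-C8 at the transition state and a bond order of 1.33 for C8-S4.

Now the charges on the two heteroatoms. The oxygen atom carries -0.29 e on O5 at the reactant end of the path and -0.37 e on O5 at the transition state. The sulfur atom carries -0.14 e on S4 at the reactant end of the path and -0.02 e on S4 at the transition state.

What remains is the energy profile. In the calculation, the path has a single stage. Unless something else is named, barriers are counted from the minimum at the reactant end of the path and given in electronic energy, in the gas phase, at ωB97M-V/def2-TZVP//B3LYP-D3(BJ)/def2-SVP. The climb comes out as a 42.6 kcal/mol barrier at ωB97M-V/def2-TZVP//B3LYP-D3(BJ)/def2-SVP in the gas phase, in electronic energy, above the minimum at the reactant end of the path. The step ends with a -14.6 kcal/mol reaction energy at ωB97M-V/def2-TZVP//B3LYP-D3(BJ)/def2-SVP in the gas phase, in electronic energy, between the minima at the two ends of the path.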